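The first thing the forecaster thought was that the dimethylaminomethyl radical would be strongly nucleophilic, because the lone pair on its nitrogen should raise its singly occupied orbital. Let us put the step on the board: `CCCN1[C:4](=[CH2:6])c2c(C)nc(OC)c(c2N=C1)C#N.[CH2:1][N:3](C)C>>C(c1c(OC)nc(C)c2c1N=CN([C:4]2[CH2:6][CH2:1][N:3](C)C)CCC)#N`.

In kind, the step is an attack of a carbon radical at the methylene carbon of a vinyl arene.

We label what we see. C6 is the methylene carbon of the substrate, doubly bonded to C4, and C1 is the radical carbon, bonded to N3. The new bond is C6-C1, and C6-C4 becomes single.

Now we go back to the forecaster's reasoning on the alkene. The forecaster judged this acceptor to be unusual. The forecaster reasoned that the ring nitrogen on C4 would by itself make the alkene enamine-like, but that this nitrogen would share its lone pair within an amidine unit. It expected the pyridine ring to be electron-poor through its ring nitrogen and the cyano group, with only partial compensation from the methoxy group. The forecaster concluded that the polar match should be favourable. It expected attack at C6 to put the new radical on C4, delocalised into the ring and stabilised by the adjacent nitrogen. The forecaster inferred that the step should be clearly exothermic. It reasoned that the transition state should then be early, with a long forming bond. The forecaster assumed that such an addition would have a small electronic barrier. It expected the free energy barrier to sit somewhat above that, because the transition state should be more ordered, with soft modes stiffened.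

Now we turn to the calculation. Here values are gas-phase free energy (Grimme's treatment of low modes, 298 K, 1 atm), measured from the complex of the two partners. A neural network potential named OrbMol v2 yielded both energies and geometries.

We take the height of the step at once: the step faces a 9.9 kcal/mol barrier. The blind guess of 7.0 kcal/mol for the barrier came out 2.9 kcal/mol too low. Only one starting conformer and arrangement of the partners was followed.

For the whole step we have a -17.9 kcal/mol reaction energy between the path's two minima.

Let us go through the bonds one at a time and set the pictures side by side. The alkene bond of the substrate appears as C6-C4 at 1.34 Å at the start of the path, C6-C4 at 1.37 Å at the saddle and C6-C4 at 1.50 Å at the path's end. On the radical partner we have N3-C1 of length 1.37 Å at the path's reactant end, N3-C1 at 1.38 Å at the saddle point and N3-C1 at 1.45 Å at the product end of the path.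

That leaves the new bond on our board, with C6-C1 measuring 1.55 Å in the path's last minimum, set against C6-C1 at 2.29 Å at the saddle point. The guess of 2.35 Å for C6-C1 lay 0.06 Å too long. The potential was fitted to ωB97M-V with def2-TZVPD.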